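In `C/[CH:6]=[CH:2]/[CH:1]=[CH:3]\[CH2:4]F>>C[CH2:6]/[CH:2]=[CH:1]\[CH:3]=[CH:4]\F`, fluorine and the hydrogen H4 sit on C4 at one end of the conjugated chain, and a methyl group sits on C6 at the other end. Reading along the chain, C2-C6 and C3-C1 are the two double bonds of the reactant, while C1-C2 and C4-C3 are single bonds. As drawn, H4 moves from C4 to C6. The H4-C6 bond forms and the H4-C4 bond breaks. C4-C3 and C1-C2 each rise to a double bond, and C3-C1 and C2-C6 each drop to a single bond.

The step drawn here, read from left to right, is a [1,5]-sigmatropic hydrogen shift.

The forecaster reasoned that fluorine on C4 would weaken the bond to H4 and would lower the barrier relative to the unsubstituted parent diene. The methyl group on C6 was expected to matter little. The forecaster reasoned that the product would keep its full conjugation. It also thought that fluorine on a trigonal carbon would be better off than fluorine on a saturated carbon, and it expected the step to run slightly downhill.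

The energies need a convention: barriers are counted from the reactant at its lowest located minimum; unless something else is named they are given in electronic energy, in the gas phase, at ωB97M-V/def2-TZVP//B3LYP-D3(BJ)/def2-SVP. For this saddle point the calculation arrives at a barrier of 36.5 kcal/mol in electronic energy above the reactant at its lowest located minimum at ωB97M-V/def2-TZVP//B3LYP-D3(BJ)/def2-SVP in the gas phase. The blind forecast of 33.0 kcal/mol for the barrier in electronic energy above the reactant at its lowest located minimum at ωB97M-V/def2-TZVP//B3LYP-D3(BJ)/def2-SVP in the gas phase came out 3.5 kcal/mol too low.

That figure is only the bare electronic one, and the other kinds of energy can now be taken in turn. Zero-point motion enters next, with a barrier of 33.6 kcal/mol in electronic energy with zero-point energy above the reactant at its lowest located minimum at ωB97M-V/def2-TZVP//B3LYP-D3(BJ)/def2-SVP in the gas phase.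

The enthalpy of activation is the heat that must be taken up at constant pressure to carry the reactant to the saddle point. For this quantity the calculation has a barrier of 32.9 kcal/mol in enthalpy above the reactant at its lowest located minimum at ωB97M-V/def2-TZVP//B3LYP-D3(BJ)/def2-SVP in the gas phase.

The next entry is a barrier of 34.8 kcal/mol in free energy (harmonic, 1 atm) above the reactant at its lowest located minimum at ωB97M-V/def2-TZVP//B3LYP-D3(BJ)/def2-SVP in the gas phase. The change of standard state gives a barrier of 34.8 kcal/mol in free energy (harmonic, 1 M) above the reactant at its lowest located minimum at ωB97M-V/def2-TZVP//B3LYP-D3(BJ)/def2-SVP in the gas phase. The treatment of the low modes brings a barrier of 34.4 kcal/mol in free energy (low modes after Grimme, 1 atm) above the reactant at its lowest located minimum at ωB97M-V/def2-TZVP//B3LYP-D3(BJ)/def2-SVP in the gas phase. Both changes applied at once give a barrier of 34.4 kcal/mol in free energy (low modes after Grimme, 1 M) above the reactant at its lowest located minimum at ωB97M-V/def2-TZVP//B3LYP-D3(BJ)/def2-SVP in the gas phase.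

The starting point of the count is a separate question. Here the calculation obtains a barrier of 35.5 kcal/mol in electronic energy above the minimum at the reactant end of the path at ωB97M-V/def2-TZVP//B3LYP-D3(BJ)/def2-SVP in the gas phase.

Where the step leads remains to be said. The path ends at a reaction energy of 0.6 kcal/mol in electronic energy between the minima at the two ends of the path at ωB97M-V/def2-TZVP//B3LYP-D3(BJ)/def2-SVP in the gas phase. The same two minima also give a reaction energy of -0.5 kcal/mol in electronic energy between the minima at the two ends of the path at B3LYP-D3(BJ)/def2-SVP in the gas phase. The last figure is a reaction energy of -1.0 kcal/mol in electronic energy between the separate, relaxed molecules of the two sides at ωB97M-V/def2-TZVP//B3LYP-D3(BJ)/def2-SVP in the gas phase. The blind forecast of -3.0 kcal/mol for the reaction energy in electronic energy between the separate, relaxed molecules of the two sides at ωB97M-V/def2-TZVP//B3LYP-D3(BJ)/def2-SVP in the gas phase came out 2.0 kcal/mol too low, which counts as a hit.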